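`CC(O)N=[C:7]=[O:4].C[CH3:1]`

To make: C1-C7 and O4-H1. To break: C1-H1. The reaction as drawn is `CC(O)N=[C:7]=[O:4].C[CH3:1]>>CC(O)/N=[C:7](\[OH:4])[CH2:1]C`. Steps of two public data sets, computed anew, with the same pattern of forming, breaking and order-changing bonds between the same elements make up its class.

Partners next, as my notes on this one need them. The first molecule, `CC(O)N=[C:7]=[O:4]`, is an isocyanate: C7 stands between the nitrogen and O4, with a double bond to each. C7 carries nothing else, and O4 is a terminal oxygen. On its other side the nitrogen bears a saturated carbon, and that carbon carries a methyl group, a hydroxyl group and a hydrogen. This carbon and its three groups have no bond on the list of changes. The second molecule, `C[CH3:1]`, is ethane. C1 is one of its two carbons and bears a methyl group, H1 and two further hydrogens. Every bond in this partner is single.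

Now the changes, counted from the structures. Two bonds form and one breaks. H1 is lost from C1 and ends up on O4, and C1 gets its new bond to C7, all in the same step. C7-O4 drops to a single bond. At the saddle point the reacting atoms C1, C7, O4 and H1 form a ring of four atoms.

The product is `C[CH2:1]/[C:7]([OH:4])=N/C(C)O`. New in it: C7 bears a hydroxyl group, made of O4 and the former H1, and an ethyl group attached through C1, with the double bond to the nitrogen still in place. C1 is now a methylene carbon between C7 and the methyl group.

Geometries from B3LYP-D3(BJ)/def2-SVP; on them electronic energies in the gas phase, barriers from the separated molecules. Between M06-2X/def2-TZVP and ωB97M-V/def2-TZVP this step's barrier moves by +0.1 kcal/mol: from 77.6 kcal/mol to 77.7 kcal/mol. Over 89 steps of the class, computed alike, that change has a median of +0.6 kcal/mol; its middle eight tenths run from -0.9 kcal/mol to +1.2 kcal/mol: this step lies inside that span. Add the class's median to a barrier at M06-2X/def2-TZVP: in eight of ten or more of these steps the sum lay within 1.5 kcal/mol of the barrier at ωB97M-V/def2-TZVP; on a next step of the class allow for as much. For this step too the sum came within the allowance: 78.2 kcal/mol, 0.5 kcal/mol from its barrier at ωB97M-V/def2-TZVP; without the median added the miss is 0.1 kcal/mol; this step is itself among the 89 steps counted.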